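A: The forecaster had the structures, the bonds that change, the level and the medium, and it had no number of the calculation. The step in front of it was `CO[C:8](=O)[C@:4]1(C)[CH:5]=[CH:1][C:6](C2OCCO2)=[CH:2]1>>CO[C:8](=O)[C@H:5]1[C:4](C)=[CH:2][C:6](C2OCCO2)=[CH:1]1`.

B: What kind of step is that?

A: As drawn, from left to right, this step is a [1,5]-sigmatropic shift of an acyl group around a cyclopentadiene ring.

B: What can be read off the drawing alone?

A: The core of the reactant is a ring of five carbon atoms. C4 carries the methyl group and the ester group, whose carbonyl carbon is C8. C5 is a ring neighbour of C4. C5 and C1 are joined by a double bond in the reactant, and so are C6 and C2. C8-C4 breaks and C8-C5 forms, so C5 ends up with the ester group and a hydrogen, while C4 keeps the methyl group. In the product the double bonds stand between C4 and C2 and between C1 and C6. C6 also carries a second ring with two oxygen atoms, and that ring stays as drawn.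

B: What did the forecaster make of this for the barrier?

A: The forecaster reasoned that the carbonyl of the ester group could accept electron density from the diene in a bridged transition state. It concluded that this should bring the barrier well below what a methyl shift would need.

B: And for the look of the transition state?

A: The forecaster judged that the step should be exothermic. It expected an early transition state because of that. It expected C8-C4 to be the shorter partial bond at the transition state and C8-C5 the longer one.

B: Now the geometry. How does the bond to C4 look along the path?

A: The path runs from a C8-C4 distance of 1.53 Å at the reactant end of the path to a C8-C4 distance of 1.89 Å at the transition state. The forecast of 2.05 Å for C8-C4 is 0.16 Å longer than the calculated value.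

B: And the other bond of C8?

A: The optimised structure has a C8-C5 distance of 1.88 Å. The forecast of 2.30 Å for C8-C5 is 0.42 Å longer than the calculated value. The path ends with a C8-C5 distance of 1.52 Å at the product end of the path.

B: Set the two side by side at the saddle point.

A: C8-C5 at the transition state, 1.88 Å, and C8-C4, 1.89 Å, are about the same.

B: How high is the climb to that point?

A: What follows is free energy (harmonic, 1 M) at ωB97M-V/def2-TZVP on geometries from B3LYP-D3(BJ)/def2-SVP in the gas phase wherever nothing else is named, with each barrier counted from the minimum at the reactant end of the path. The step has to clear a barrier of 29.6 kcal/mol in free energy (harmonic, 1 M) above the minimum at the reactant end of the path at ωB97M-V/def2-TZVP//B3LYP-D3(BJ)/def2-SVP in the gas phase. The blind forecast of 24.0 kcal/mol for the barrier in free energy (harmonic, 1 M) above the minimum at the reactant end of the path at ωB97M-V/def2-TZVP//B3LYP-D3(BJ)/def2-SVP in the gas phase lies 5.6 kcal/mol under the calculated value.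

B: What separates the two ends of the path?

A: The step comes with a reaction energy in free energy (harmonic, 1 M) between the minima at the two ends of the path at ωB97M-V/def2-TZVP//B3LYP-D3(BJ)/def2-SVP in the gas phase that comes to -3.4 kcal/mol.

B: Back to the saddle point, then. What do the bonds look like there?

A: The charges are IAO charges and the bond orders are of Wiberg's kind, in the IAO basis, at B3LYP-D3(BJ)/def2-SVP. The calculation finds a bond order of 0.44 for C8-C4 at the transition state and a bond order of 0.44 for C8-C5.

B: And the bonds of the ring?

A: The ring shows a bond order of 1.31 for C4-C2 and a bond order of 1.40 for C1-C6. Beside them stand a bond order of 1.36 for C5-C1 and a bond order of 1.43 for C6-C2.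

B: How does the change run, and how far has it come at the saddle point?

A: Along the path the bonds change in one stage. C8-C4 stands at 53% of its change in bond order at the transition state, and C8-C5 stands at 46% of its change in bond order. On average the two forming and breaking bonds stand at 49% of their change in bond order. The blind forecast that the transition state would be early does not hold: the transition state is central.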